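`CC(C)(C)[C:5](=[O:7])[N-:4][N+:2]#[C:3]C1CCC1`

On the left of the reaction, a tert-butyl group sits on the carbonyl carbon C5, and a cyclobutyl ring sits on C3, the carbon end of the triple bond C3-N2. N2 bears a formal positive charge. N4, next to it, bears a formal negative charge and is bonded to C5. The carbonyl oxygen O7 thus stands at one end of the open chain and C3 at the other. The step as drawn is `CC(C)(C)[C:5](=[O:7])[N-:4][N+:2]#[C:3]C1CCC1>>CC(C)(C)[c:5]1[o:7][c:3](C2CCC2)[n:2][n:4]1`. As drawn, from left to right, this step is a ring closure of an N-acyl nitrile imine to a 1,3,4-oxadiazole. The new bond is C3-O7. The product holds a five-membered ring of two carbons, two nitrogens and one oxygen. C5-O7 drops to a single bond, C3-N2 drops to a double bond, and N4-C5 rises to a double bond. Both formal charges are absent from the product.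

The saddle point and the minima on both sides were optimised at B3LYP-D3(BJ)/def2-SVP in the gas phase, and every other level is a single point on those geometries. How high is the barrier to this closure, and how far does the number differ from level to level? Unless the sentence names something else, read every energy as electronic energy at B3LYP-D3(BJ)/def2-SVP in the gas phase and every barrier as measured from the reactant at its lowest located minimum. The geometry's own level assigns the closure a barrier that comes to 6.7 kcal/mol in electronic energy above the reactant at its lowest located minimum at B3LYP-D3(BJ)/def2-SVP in the gas phase.

What do the other levels give on those structures? Two of them carry no dispersion term. The first assigns the step a barrier that comes to 5.4 kcal/mol in electronic energy above the reactant at its lowest located minimum at B3LYP/6-31G(d)//B3LYP-D3(BJ)/def2-SVP in the gas phase. The second assigns it a barrier that comes to 7.4 kcal/mol in electronic energy above the reactant at its lowest located minimum at B3LYP/def2-SVP//B3LYP-D3(BJ)/def2-SVP in the gas phase. The next basis set in the series, with the dispersion term kept, brings a barrier that comes to 6.2 kcal/mol in electronic energy above the reactant at its lowest located minimum at B3LYP-D3(BJ)/def2-TZVP//B3LYP-D3(BJ)/def2-SVP in the gas phase. Next in the series of functionals stands a barrier that comes to 7.1 kcal/mol in electronic energy above the reactant at its lowest located minimum at PBE0-D3(BJ)/def2-SVP//B3LYP-D3(BJ)/def2-SVP in the gas phase. The series closes with a barrier that comes to 6.2 kcal/mol in electronic energy above the reactant at its lowest located minimum at ωB97X-D/6-311+G(d,p)//B3LYP-D3(BJ)/def2-SVP in the gas phase.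

What separates the open chain from the ring at the far end of the path? The geometry's own level assigns the step a reaction energy that comes to -31.7 kcal/mol in electronic energy between the reactant and the product, each at its lowest located minimum at B3LYP-D3(BJ)/def2-SVP in the gas phase. The same order of levels as for the barriers then begins with a reaction energy that comes to -34.7 kcal/mol in electronic energy between the reactant and the product, each at its lowest located minimum at B3LYP/6-31G(d)//B3LYP-D3(BJ)/def2-SVP in the gas phase. Next comes a reaction energy that comes to -31.0 kcal/mol in electronic energy between the reactant and the product, each at its lowest located minimum at B3LYP/def2-SVP//B3LYP-D3(BJ)/def2-SVP in the gas phase. The series continues with a reaction energy that comes to -31.1 kcal/mol in electronic energy between the reactant and the product, each at its lowest located minimum at B3LYP-D3(BJ)/def2-TZVP//B3LYP-D3(BJ)/def2-SVP in the gas phase. After that stands a reaction energy that comes to -36.1 kcal/mol in electronic energy between the reactant and the product, each at its lowest located minimum at PBE0-D3(BJ)/def2-SVP//B3LYP-D3(BJ)/def2-SVP in the gas phase. The series closes with a reaction energy that comes to -37.2 kcal/mol in electronic energy between the reactant and the product, each at its lowest located minimum at ωB97X-D/6-311+G(d,p)//B3LYP-D3(BJ)/def2-SVP in the gas phase.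

How far does each barrier lie from the one at the geometry's own level? Level by level, in the order taken so far, set against B3LYP-D3(BJ)/def2-SVP, B3LYP/6-31G(d)//B3LYP-D3(BJ)/def2-SVP lowers the barrier, counted from the reactant at its lowest located minimum, by 1.3 kcal/mol; both barriers are in electronic energy in the gas phase. For the dispersion term on its own, at B3LYP-D3(BJ)/def2-SVP, in electronic energy, the D3(BJ) dispersion term moves the barrier, counted from the reactant at its lowest located minimum, by 0.7 kcal/mol: the two values count as about the same. For the next basis set, set against B3LYP-D3(BJ)/def2-SVP, B3LYP-D3(BJ)/def2-TZVP//B3LYP-D3(BJ)/def2-SVP moves the barrier, counted from the reactant at its lowest located minimum, by 0.5 kcal/mol: the two values count as about the same; both barriers are in electronic energy in the gas phase. For the next functional, set against B3LYP-D3(BJ)/def2-SVP, PBE0-D3(BJ)/def2-SVP//B3LYP-D3(BJ)/def2-SVP moves the barrier, counted from the reactant at its lowest located minimum, by 0.4 kcal/mol: the two values count as about the same; both barriers are in electronic energy in the gas phase. For the last level of the series, set against B3LYP-D3(BJ)/def2-SVP, ωB97X-D/6-311+G(d,p)//B3LYP-D3(BJ)/def2-SVP moves the barrier, counted from the reactant at its lowest located minimum, by 0.5 kcal/mol: the two values count as about the same; both barriers are in electronic energy in the gas phase.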